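Notes on `C[O:8][C:3][CH2:1]c1ncco1>>C[O:8]/[CH:3]=[CH:1]\c1ncco1`: H1-C3 has to form and H1-C1 has to break. The step drawn here, read from left to right, is a 1,2-shift of hydrogen in a singlet carbene.

Left side: C3 is the carbene carbon, bonded only to O8 and C1. O8 carries a methyl group, and that is the whole of the methoxy substituent on the carbene carbon. C1 is a methylene carbon: it holds H1, one further hydrogen, C3 and the ring. The ring is an oxazole, and the ring carbon bonded to C1 lies between the ring oxygen and the ring nitrogen. Right side: the molecule is an enol ether. C1-C3 rises to a double bond. C3 holds O8, the former H1 and C1, while C1 holds C3, the ring and its one remaining hydrogen. The drawing puts O8 and the ring cis across that double bond.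

A reaction energy is the difference between the reactant and the product, each at its lowest located minimum; both levels are run on one set of geometries, from B3LYP-D3(BJ)/def2-SVP; the comparison is of electronic energies in the gas phase. At B3LYP-D3(BJ)/def2-SVP this step's reaction energy is -54.8 kcal/mol; at ωB97M-V/def2-TZVP it is -50.5 kcal/mol: the reaction energy shifts by +4.3 kcal/mol. Over 117 counted steps of this class, the same change of level shifts the reaction energy by +3.7 kcal/mol in the median, by +2.6 kcal/mol to +5.4 kcal/mol in eight of ten; this step is among those counted and lies inside that span. As to a further step of the class, its reaction energy at B3LYP-D3(BJ)/def2-SVP plus 3.7 kcal/mol stands for the one at ωB97M-V/def2-TZVP, usually to within 1.7 kcal/mol (how far that span reaches from its median); what the margin covers is the shift's spread among the counted steps, not the error of either level. This step by the rule: -54.8 kcal/mol plus 3.7 kcal/mol comes to -51.1 kcal/mol; the value computed at ωB97M-V/def2-TZVP is -50.5 kcal/mol, 0.6 kcal/mol away, inside the margin.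

How often such an estimate holds was counted on some computed cases of the class; for further cases it may hold less often.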